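A: Which silicon-carbon bond changes first in this step? `Cc1ccc(/[CH:6]=[CH:1]/[CH2:7][SiH2:9]C)cc1>>Cc1ccc([C@@H:6]([SiH2:9]C)[CH:1]=[CH2:7])cc1`

B: Start with the drawing. What kind of step is it?

A: The step drawn here, read from left to right, is a 1,3-silyl shift of an allylsilane.

B: Then read off what has to happen at the atoms.

A: Si9 carries a methyl group and two hydrogens, and in the reactant it is bonded to C7, the methylene end of the three-carbon chain. C6, at the other end, bears one hydrogen and the methyl-substituted benzene ring. C1 is the middle carbon. Si9-C6 forms and Si9-C7 breaks. C1-C6 drops to a single bond, and C7-C1 rises to a double bond.

B: Does Si9 let go of C7 before it reaches C6, or does it hold on to both? And does the path pause anywhere on the way?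

A: Those are the open questions. Take the saddle point. It has a single imaginary frequency of 299i cm-1, and the optimised structure shows 2.36 Å for Si9-C6 and 2.43 Å for Si9-C7 at the transition state. The two ends of the path have an Si9-C7 distance of 1.91 Å at the reactant end of the path and an Si9-C6 distance of 1.92 Å at the product end of the path.

B: By bond order is meant the Wiberg bond order in the IAO basis, by charge the IAO charge, at B3LYP-D3(BJ)/def2-SVP. How far has each bond come on that measure?

A: The bonds at silicon stand at an Si9-C6 bond order of 0.24 at the transition state and an Si9-C7 bond order of 0.20. Si9-C6 has covered 27% of the way to its product bond order, and Si9-C7 has covered 79% of the way to its product bond order.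

B: So which of the two moves first along the path?

A: Along the path Si9-C7 changes before Si9-C6.

B: Where does that leave the transition state between reactant and product, and does the path pause?

A: The transition state is central, and the path runs in one stage.

B: What happens to the charge on silicon, and on the carbon it reaches?

A: Si9 has a charge of 0.80 e on Si9 at the reactant end of the path, next to a charge of 0.89 e on Si9 at the transition state. C6 has a charge of -0.15 e on C6 at the reactant end of the path, next to a charge of -0.26 e on C6 at the transition state.

B: How high is the climb to that saddle point?

A: Barriers are counted from the minimum at the reactant end of the path; unless something else is named they are given in electronic energy, in the gas phase, at PBE0-D3(BJ)/def2-TZVP//B3LYP-D3(BJ)/def2-SVP. For this shift the calculation finds a barrier in electronic energy above the minimum at the reactant end of the path at PBE0-D3(BJ)/def2-TZVP//B3LYP-D3(BJ)/def2-SVP in the gas phase that comes to 43.1 kcal/mol.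

B: And where does the step end?

A: The step closes with a 5.5 kcal/mol reaction energy in electronic energy between the minima at the two ends of the path at PBE0-D3(BJ)/def2-TZVP//B3LYP-D3(BJ)/def2-SVP in the gas phase.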